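The question is which bonds change between which atoms in the step `C=C[C:8]#[N+:9][O-:2].O=C1C=C(Cl)C(=O)[CH:6]=[CH:5]1>>C=C[C:8]1=[N:9][O:2][C@H:6]2C(=O)C(Cl)=CC(=O)[C@@H:5]12`, how high its barrier is, and what allowance a next step of its class needs. In `C=C[C:8]#[N+:9][O-:2]` the carbon C8 carries a vinyl group and is joined by a triple bond to N9, which bears a formal positive charge and holds O2, which bears a formal negative charge. `O=C1[CH:5]=[CH:6]C(=O)C(Cl)=C1` is a para-benzoquinone with one chlorine: a six-membered carbon ring with two carbonyl groups and two ring double bonds. C5 and C6 are the two carbons of the ring double bond that has no chlorine, and each bears one hydrogen. Each of them is bonded to a carbonyl carbon. The carbonyl carbon beside C6 has the chlorine-bearing ring carbon as its other neighbour, and the carbonyl carbon beside C5 has the ring carbon that bears hydrogen.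

The step drawn here, read from left to right, is a 1,3-dipolar cycloaddition of a nitrile oxide to an alkene.

Two bonds form: C8-C5 joins the vinyl-bearing carbon to one quinone carbon, and O2-C6 joins the oxygen to the other. C8-N9 drops to a double bond, and C5-C6 drops to a single bond. The formal charges on N9 and O2 are absent from the product as drawn. The vinyl group, the chlorine, both carbonyl groups and the other ring double bond are the same on both sides of the arrow. New in the product is a five-membered ring of C8, N9, O2, C6 and C5, fused to the six-membered ring along C5-C6, with C5 and C6 as stereocentres that each keep one hydrogen.

On geometries from B3LYP-D3(BJ)/def2-SVP throughout: electronic energies in the gas phase, with barriers from the separated molecules. Between M06-2X/def2-TZVP and ωB97M-V/def2-TZVP this step's barrier moves by -3.5 kcal/mol: from 12.3 kcal/mol to 8.8 kcal/mol. Over 1,453 steps of the class, computed alike, that change has a median of -3.1 kcal/mol; its middle eight tenths run from -3.7 kcal/mol to -2.2 kcal/mol: this step lies inside that span. Add the class's median to a barrier at M06-2X/def2-TZVP: in eight of ten or more of these steps the sum lay within 0.9 kcal/mol of the barrier at ωB97M-V/def2-TZVP; on a next step of the class allow for as much. For this step the sum is 9.2 kcal/mol and the barrier at ωB97M-V/def2-TZVP 8.8 kcal/mol: 0.4 kcal/mol apart, within the allowance.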